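The question: when the dipole `C=[N+]([CH2-])C` meets the alkene `COCC=C(C)C` along an endo path and an exo path, how do the two paths compare up to their transition states?

Both paths start from these two molecules and arrive at the drawn product `COC[C@@H]1CN(C)CC1(C)C`, and the labelled reaction is `C[N+:2](=[CH2:4])[CH2-:9].COC[CH:1]=[C:5](C)C>>COC[C@@H:1]1[CH2:4][N:2](C)[CH2:9][C:5]1(C)C`. In the dipole, N2 carries a methyl group and stands between two methylene ends, C4 and C9. C4 is joined to N2 by a double bond, and the drawing puts a plus sign on N2 and a minus sign on C9. In the alkene, C1 carries one hydrogen and the methoxymethyl group, and C5 carries two methyl groups and no hydrogen.

The labels pair C4 with C1 and C9 with C5, and two bonds form on each path: C4-C1 and C9-C5. C4-N2 drops to a single bond, and C1-C5 drops to a single bond. The dipole brings three ring atoms, C4, N2 and C9, and the alkene brings two, C1 and C5, so the product holds a ring of five atoms. C1 is the one stereocentre drawn in that product.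

The bonds are alike on the two paths, so the fork lies in the name: one path is endo and the other exo, and the reference group for these names is the methoxymethyl group.

For what is to come on the bonds, the bond orders are of Wiberg's kind, in the IAO basis, at B3LYP-D3(BJ)/def2-SVP. Several questions stay open. How far along are C4-C1 and C9-C5 at each transition state? What barrier does each path have? Can the calculation separate the two paths? Does the reaction energy separate them?

Take the endo path. Its reacting atoms form a ring of five atoms at the transition state, and C9-C5 and C4-C1 are about equally far along at the endo transition state. Turning to the exo path, the reacting atoms again form a ring of five atoms, and at the exo transition state, C9-C5 and C4-C1 are about equally far along.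

Energies enter here, and unless the sentence names something else, read every energy as electronic energy at ωB97M-V/def2-TZVP on geometries from B3LYP-D3(BJ)/def2-SVP in the gas phase and every barrier as measured from the separated molecules. For the two paths, the barrier in electronic energy above the separated molecules at ωB97M-V/def2-TZVP//B3LYP-D3(BJ)/def2-SVP in the gas phase on the endo path, 2.0 kcal/mol, and that on the exo path, 1.4 kcal/mol, are about the same. On the gap between them, the barrier in electronic energy above the separated molecules at ωB97M-V/def2-TZVP//B3LYP-D3(BJ)/def2-SVP in the gas phase of the exo path and that of the endo path lie 0.6 kcal/mol apart, which counts as about the same. As to a verdict, the exo path and the endo path lie too close to name a winner.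

Now the product side: the reaction energy in electronic energy between the separate, relaxed molecules of the two sides at ωB97M-V/def2-TZVP//B3LYP-D3(BJ)/def2-SVP in the gas phase on the endo path, -73.1 kcal/mol, and that on the exo path, -73.1 kcal/mol, are about the same.

What do the two transition states show when set next to each other? In the progress of their bonds, the two paths are about the same in the mean share of their change in bond order that the two forming bonds have made, the share of its change in bond order that C4-C1 has made, the share of its change in bond order that C9-C5 has made and the synchronicity, all at the transition state. As for the place of the saddle points along the path, the transition state is early in both paths.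

For the level used for the geometries, the calculation has a pair of barriers as well: the barrier in electronic energy above the separated molecules at B3LYP-D3(BJ)/def2-SVP in the gas phase on the endo path, -3.1 kcal/mol, and that on the exo path, -2.2 kcal/mol, are about the same.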